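Here is the problem as it is set. We are given `C[CH:1](C)[NH:3][CH2:5][OH:4]>>C[CH:1](C)[OH:4].[NH:3]=[CH2:5]`, where the reactant `CC(C)NCO` gives `CC(C)O` and `C=N`. How high is the barrier above the reactant, and what is the reaction energy?

The RGD1 data set reports no path followed from this saddle point at a DFT level; it assigned the saddle point to this reaction with a trained classifier. The saddle point and the energies are the set's: electronic energies at B3LYP-D3/TZVP in the gas phase, each side as the set optimised it, each molecule on its own. Ours, at B3LYP-D3(BJ)/def2-SVP on the set's geometries, are the bond orders (Wiberg, IAO basis) and the IAO charges.

We read the structures side by side. In the reactant, N3 is bonded to C1 and to C5, and C5 bears the hydroxyl oxygen O4. In the products, O4 is bonded to C1, and N3 and C5 make up the imine. So C1-O4 forms, C1-N3 breaks, C5-O4 breaks, and C5-N3 rises to a double bond. The four reacting atoms make a ring of four atoms at the saddle point.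

What would one expect from the drawing alone? The forecaster reasoned that the nitrogen lone pair would push into C5 and make expulsion of the oxygen easy. It reasoned that the two methyl groups would stabilise a positively polarised C1, so that the oxygen would be drawn to it. The forecaster pictured a secondary cation, an imine and a bridging hydroxide in contact. It thought that a four-centre oxygen transfer with a strong carbon-nitrogen bond to break should nevertheless be costly. Both partial carbon-oxygen bonds were expected to be long, and the forming one was expected to be slightly longer than the breaking one.

Now the geometry of the ring. The calculation gives C1-O4 at 2.13 Å and C1-N3 at 2.53 Å and C5-O4 at 1.60 Å at the transition state. On the forming bond: the forecast of 2.05 Å for C1-O4 was 0.08 Å too short, which counts as a hit. On the breaking carbon-oxygen bond: the forecast of 1.95 Å for C5-O4 was 0.35 Å too long. Which of the two breaking bonds keeps its bonding? In the calculation, the bond order of C5-O4 at the transition state, 0.68, is larger than that of C1-N3, 0.32, and at the transition state, C1-N3 is further along than C5-O4.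

Now the energies. The calculation gives a barrier above the reactant that comes to 86.3 kcal/mol. On the height: the blind forecast of 55.0 kcal/mol for the barrier was 31.3 kcal/mol too low. The calculation also gives a 17.0 kcal/mol reaction energy. The way back has a reverse barrier of 69.3 kcal/mol above the separate products.

Answer: a barrier of 86.3 kcal/mol above the reactant at B3LYP-D3/TZVP; a reaction energy of 17.0 kcal/mol at B3LYP-D3/TZVP.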